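`C[N:7](C)[C:8][CH2:4]C(F)(F)F`

A dimethylamino group sits on C8 and a trifluoromethyl group on its neighbour C4 in the step `C[N:7](C)[C:8][CH2:4]C(F)(F)F>>C[N:7](C)/[CH:8]=[CH:4]/C(F)(F)F`. As drawn, from left to right, this step is a 1,2-shift of hydrogen in a singlet carbene. On the left stands the carbene `C[N:7](C)[C:8][CH2:4]C(F)(F)F`: C8 is a divalent carbon, bonded to N7 and to C4 alone, while C4 is a methylene carbon bearing H4, another hydrogen and the trifluoromethyl group. On the right stands `C[N:7](C)/[CH:8]=[CH:4]/C(F)(F)F`, an open-chain alkene with the amino nitrogen N7 on C8 at one end of its double bond and the trifluoromethyl group on C4 at the other; as drawn, these two groups stand trans across that bond. Each alkene carbon bears one hydrogen. H4 passes from C4 to C8. H4-C8 forms and H4-C4 breaks. C4-C8 rises to a double bond. Electronic energies in the gas phase are used throughout; the geometries come from B3LYP-D3(BJ)/def2-SVP and stay the same at both levels; reaction energies are differences between the reactant and the product, each at its lowest located minimum. At B3LYP-D3(BJ)/def2-SVP this step's reaction energy is -36.7 kcal/mol; at ωB97M-V/def2-TZVP it is -32.4 kcal/mol, a shift of +4.3 kcal/mol. Over 117 counted steps of this class, the shift has its median at +3.7 kcal/mol; +2.6 kcal/mol to +5.4 kcal/mol holds eight of ten; this step, one of those counted, lies inside that span. On a further step of the class, the estimate of the reaction energy at ωB97M-V/def2-TZVP is the value at B3LYP-D3(BJ)/def2-SVP plus 3.7 kcal/mol, allowing 1.7 kcal/mol (how far that span reaches from its median); the margin is on the shift between the two levels alone, not on how accurate either level is. On this step: -36.7 kcal/mol plus 3.7 kcal/mol gives -33.0 kcal/mol, against -32.4 kcal/mol at ωB97M-V/def2-TZVP, 0.6 kcal/mol away, inside the margin.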